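`C[C:1](=[O:7])[C:4]#[C:5]O.[H][H]`

Let us start with the ring of six atoms that the reacting atoms form at the saddle point. We walk round it on the board: Ha, Hb, C5, C4, C1, O7, and back to Ha. The two molecules are `C[C:1](=[O:7])[C:4]#[C:5]O` and `[H][H]`, and what comes out is `C[C:1]([OH:7])=[C:4]=[CH:5]O`.

Now we read the bonds off the drawings. Ha-Hb breaks. C5-Hb forms at the carbon that carries the hydroxyl group, and O7-Ha forms at the carbonyl oxygen. Inside the chain, C1-O7 drops to a single bond, C1-C4 rises to a double bond, and the triple bond C5-C4 drops to a double bond. So the hydrogen molecule is added across the two ends of the chain from O7 to C5, and C4 ends up with a double bond on either side.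

The saddle point and the minima on both sides are optimised once, and the other levels are single points on those geometries. Before any energy goes on the board we fix our convention: the level is B3LYP-D3(BJ)/def2-SVP in the gas phase and the energies are given in electronic energy, unless something else is named; a barrier is counted from the separated molecules.

How high is the climb to this saddle point, and what does each of the other levels make of it? We write them in one row: on the geometries optimised at B3LYP-D3(BJ)/def2-SVP, the saddle point's and those of the minima on both sides, the barrier in electronic energy above the separated molecules in the gas phase comes to 34.4 kcal/mol at B3LYP-D3(BJ)/def2-SVP, 37.1 kcal/mol at B3LYP/def2-SVP, 43.6 kcal/mol at M06-2X/def2-TZVP and 40.9 kcal/mol at ωB97M-V/def2-TZVP.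

Two entries of that row carry the same name apart from the dispersion term. What does that term do to the barrier here? In our calculation, at B3LYP-D3(BJ)/def2-SVP, in electronic energy, the D3(BJ) dispersion term lowers the barrier, counted from the separated molecules, by 2.8 kcal/mol.

How far does the number move when we leave the geometry's own level for the two remaining ones? We take them in the order of the row. For the first of them, in electronic energy in the gas phase, the change from B3LYP-D3(BJ)/def2-SVP to M06-2X/def2-TZVP//B3LYP-D3(BJ)/def2-SVP raises the barrier, counted from the separated molecules, by 9.2 kcal/mol. For the second, in electronic energy in the gas phase, the change from B3LYP-D3(BJ)/def2-SVP to ωB97M-V/def2-TZVP//B3LYP-D3(BJ)/def2-SVP raises the barrier, counted from the separated molecules, by 6.5 kcal/mol.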